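`Fc1ccccc1[C:7](=[O:9])[SiH3:2]`

Which bonds have to be made and broken among Si2, C7 and O9? You can read them off the reaction as drawn: `Fc1ccccc1[C:7](=[O:9])[SiH3:2]>>Fc1ccccc1[C:7][O:9][SiH3:2]`. The step drawn here, read from left to right, is a 1,2-shift of silicon from carbon to oxygen in an acylsilane. What do you see on the left? You see a carbonyl group: C7 carries a double bond to O9, and its two further partners are Si2 and a benzene ring. Si2 bears three hydrogens. The ring carries a fluorine on the carbon next to the one attached to C7. What do you see on the right? O9 stands between C7 and Si2, and C7 has two partners as drawn, the ring and O9, with no hydrogen on it. Now take the bonds one at a time. Which one is new? Si2-O9 forms. Which one is lost? Si2-C7 breaks, as silicon passes from C7 to O9. And the carbonyl? C7-O9 drops to a single bond. No structure was relaxed in a solvent model: each such model acts on the gas-phase geometries as they are; barriers are told in electronic energy, at B3LYP-D3(BJ)/def2-SVP; each barrier stands above the reactant at its lowest located minimum. For this step the calculation gives a barrier of 36.6 kcal/mol in the gas phase and of 36.7 kcal/mol in a conductor-like polarizable continuum model of toluene; that makes a shift of +0.1 kcal/mol. Taking the 105 counted steps of the class together, the same change of medium shifts the barrier by +0.5 kcal/mol in the median, and by +0.1 kcal/mol to +0.9 kcal/mol in eight of ten; this step is one of the counted; it lies at the lower edge of that span. With a further step of the class in view, add 0.5 kcal/mol to the value in the gas phase, and the result estimates that step's barrier in the conductor-like model of toluene; the margin that goes with the estimate is 0.4 kcal/mol, the farthest that the span runs from its median; the margin takes up the spread of the shift: how near a continuum model comes to a real solvent is another matter; the margin of this class is larger than half of its median shift (0.4 kcal/mol against 0.5 kcal/mol): in eight of ten counted steps the barrier shifts the same way, by +0.1 kcal/mol at one end and +0.9 kcal/mol at the other. With this step's own numbers the rule reads 36.6 kcal/mol plus 0.5 kcal/mol, or 37.1 kcal/mol; in the conductor-like model of toluene the calculation finds 36.7 kcal/mol, a distance of 0.4 kcal/mol, inside the margin; the barrier in the gas phase, left as it is, lies 0.1 kcal/mol from the value computed in the conductor-like model of toluene: nearer than the rule's estimate. This step's gas-phase barrier is better taken from ωB97M-V/def2-TZVP, which on the same geometries gives 29.6 kcal/mol.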